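Begin with what you can read off the drawing, and keep the reaction in front of you: `O=C/[CH:1]=[CH:4]/[CH2:3][S:9][C:8]#[N:2]>>O=C[C@@H:1]([N:2]=[C:8]=[S:9])[CH:4]=[CH2:3]`. C1 carries the aldehyde group and is joined to C4 by a double bond. C3 is a methylene end, bound to C4 on one side and to S9 on the other. S9 carries the cyano group, whose carbon is C8 and whose nitrogen is N2.

Which bonds must change? N2-C1 forms and S9-C3 breaks. C4-C1 drops to a single bond, N2-C8 drops from a triple to a double bond, and C3-C4 and C8-S9 rise to double bonds. The step drawn here, read from left to right, is a [3,3]-sigmatropic rearrangement of an allylic cyanate or thiocyanate to an isocyanate or isothiocyanate.

What would you expect from the structures alone? The forecaster reasoned that the six atoms C1, C4, C3, S9, C8 and N2 would pass through a cyclic arrangement and that both bond changes would happen in one pass with no intermediate. The forecaster judged the sulfur-carbon bond to be the long and weak one that should stretch ahead of the new nitrogen-carbon bond. The forecaster argued that the aldehyde group on C1 should disfavor positive charge there, so that N2-C1 would lag still more. The forecaster concluded that the transition state should be central, with S9-C3 changing first. The aldehyde group was also expected to raise the barrier above that of the parent system.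

Now walk the path with me. For the numbers to come, unless the sentence names something else, read every energy as electronic energy at B3LYP-D3(BJ)/def2-SVP in the gas phase and every barrier as measured from the minimum at the reactant end of the path. Bond orders are Wiberg bond orders in the IAO basis.

Now the profile as a whole. The blind forecast that the path would run in one stage holds: the path has a single stage.

Where does the transition state lie? 43% of the stretch of the path in which the bonds change lies before the transition state. Look at N2-C1 and S9-C3 at this place. The point at 43% of the stretch of the path in which the bonds change has an electronic energy at B3LYP-D3(BJ)/def2-SVP in the gas phase of 19.3 kcal/mol above the minimum at the reactant end of the path, with 2.11 Å for N2-C1 (bond order 0.31), 2.69 Å for S9-C3 (0.27).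

How far have the changes come at this point? The blind forecast that the transition state would be central holds: judged by how far the bond changes have come at the transition state, 51% on average (under 40% early, over 60% late), the transition state is central; the per cent of the stretch says where it lies on the way, which is another measure.

Do the two bonds change together, or one after the other? The blind forecast that S9-C3 would change before N2-C1 along the path holds: along the path S9-C3 changes before N2-C1. S9-C3 reaches half of its change at 30% of the stretch of the path in which the bonds change, and N2-C1 reaches half of its change at 53% of that stretch.

How high is the barrier? The calculation arrives at a barrier that comes to 28.2 kcal/mol above the minimum at the reactant end of the path, in electronic energy at ωB97M-V/def2-TZVP//B3LYP-D3(BJ)/def2-SVP in the gas phase. The path itself has a barrier that comes to 19.3 kcal/mol above the minimum at the reactant end of the path, in electronic energy at B3LYP-D3(BJ)/def2-SVP in the gas phase. The blind forecast of 30.0 kcal/mol for the barrier in electronic energy above the minimum at the reactant end of the path at B3LYP-D3(BJ)/def2-SVP in the gas phase proved 10.7 kcal/mol too high.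

Now go on down the far side and take N2-C1 and S9-C3 once more. The point at 97% of the stretch of the path in which the bonds change has an electronic energy at B3LYP-D3(BJ)/def2-SVP in the gas phase of 0.4 kcal/mol above the minimum at the reactant end of the path, with 1.49 Å for N2-C1 (bond order 0.91), 3.42 Å for S9-C3 (0.01). From the point at 97% of that stretch the energy has 7.1 kcal/mol yet to fall to the minimum at the product end of the path. The calculation closes the step with a reaction energy that comes to -6.7 kcal/mol between the minima at the two ends of the path, in electronic energy at B3LYP-D3(BJ)/def2-SVP in the gas phase. With the geometries unchanged, a better level, ωB97M-V/def2-TZVP, gives this step a reaction energy of -0.2 kcal/mol.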